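`C[C:8]#[CH:4].C1CCC([S:9][OH:1])C1>>C/[CH:8]=[CH:4]/[S@:9](C1CCCC1)=[O:1]`

`C[C:8]#[CH:4].C[S:9][OH:1]>>C/[CH:8]=[CH:4]/[S@:9](C)=[O:1]`

Taken from left to right as drawn, the one reaction is a syn addition of a sulfenic acid to an alkyne over five centres, giving the vinyl sulfoxide and so is the other.

Both reactions start from the same alkyne, `[CH:4]#[C:8]C`: C4 is its terminal carbon, C8 its internal one. Its partner on the left-hand side is a sulfenic acid, with S9 singly bonded to O1 and O1 bonded to H1: `OSC1CCCC1` in the cyclopentyl member, `CSO` in the methyl member. The right-hand side is one molecule each, the vinyl sulfoxide: `C/C=C/[S@@](=O)C1CCCC1` for the cyclopentyl member, `C/C=C/[S@](C)=O` for the methyl member.

Bonds, same for both members: C8-H1 forms and C4-S9 forms, so the right-hand side has two bonds that the left-hand side lacks. O1-H1 breaks. C8-C4 is drawn triple on the left and double on the right, and the sulfur-oxygen bond is drawn single on the left and double on the right.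

The one changed group is the one on S9: a five-membered carbon ring in the cyclopentyl member, a methyl group in the methyl member. On both sides of each reaction it is bonded directly to S9, an atom whose bonds change. On the right-hand side, S9 links it to C4 and O1.

A difference of 1.0 kcal/mol or less is too close to call; above that, the lower reaction energy is the more negative or less positive one; only the kind of energy changes; level and medium stay B3LYP-D3(BJ)/def2-SVP and the gas phase; structures are not part of the comparison: reactants and products are those of B3LYP-D3(BJ)/def2-SVP, and so are the harmonic frequencies; either member's reaction energy is a difference between the separate, relaxed molecules of the two sides: right-hand side less left-hand side; in the free energies the temperature is 298.15 K and each molecule is an ideal gas at 1 atm; where two molecules become one, the free motion of two is traded for vibration in one, and the entropy so lost puts the reaction energy in free energy above the electronic one.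

The cyclopentyl member's reaction energy in electronic energy amounts to -27.7 kcal/mol, the methyl member's to -24.7 kcal/mol: a difference of 3.0 kcal/mol, and the cyclopentyl member lies lower.

In free energy the cyclopentyl member shows a reaction energy of -13.2 kcal/mol, the methyl member one of -10.5 kcal/mol; the difference comes to 2.7 kcal/mol, and the lower value belongs to the cyclopentyl member.

On paper, the methyl member's reaction forwards and the cyclopentyl member's backwards add up to an exchange, whose energy is the methyl member's reaction energy less the cyclopentyl member's.

The step from electronic energy to free energy changes the reaction energy of the cyclopentyl member by +14.5 kcal/mol and that of the methyl member by +14.2 kcal/mol; the difference was +3.0 kcal/mol and becomes +2.7 kcal/mol: a change of 0.3 kcal/mol.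

In this class, where 217 pairs of 172 reactions are counted, a pair's difference changes by a median of 0.4 kcal/mol, against 14.9 kcal/mol for a reaction energy alone, both as sizes; in eight pairs out of ten the change is 0.8 kcal/mol or less; for the 144 pairs that can be ranked in electronic energy, the ranking in free energy is the same in 135, reversed in none and too close to call in 9; that count includes this pair.

In the case of one more pair from this class, the difference in electronic energy serves as the estimate in free energy, to within 0.8 kcal/mol eight times out of ten; the lower member stays the lower in 135 of 144 pairs that can be ranked; the 0.4 kcal/mol of a difference compares with 14.9 kcal/mol for a reaction energy on its own: at least double; whether the harmonic treatment is right in itself, these counts do not say.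

Carried over unchanged, this pair's difference would be off by 0.3 kcal/mol, within the 0.8 kcal/mol allowed; the ranking is the same both times: the cyclopentyl member lies lower in electronic energy and in free energy.

How often such an estimate holds was counted on some computed cases of the class; for further cases it may hold less often.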